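`CS(=O)(=O)[N:8]=[N+:9]=[N-:4].CC/[CH:2]=[CH:7]/[N+](=O)[O-]`

At the reactant end of the path, N8 and C7 belong to two different molecules, and so do N4 and C2. The reaction as drawn joins `CS(=O)(=O)[N:8]=[N+:9]=[N-:4]` and `CC/[CH:2]=[CH:7]/[N+](=O)[O-]` into `CC[C@H:2]1[N:4]=[N:9][N:8](S(C)(=O)=O)[C@@H:7]1[N+](=O)[O-]`. As drawn, from left to right, this step is a 1,3-dipolar cycloaddition of an azide to an alkene.

In the azide, a methylsulfonyl group is bonded to N8; N8 is bonded to N9 and N9 to the terminal N4, with a formal positive charge on N9 and a formal negative charge on N4. N8, N9 and N4 thus stand in a chain of three nitrogen atoms, and only its two ends, N8 and N4, take on a new partner. In the alkene, a double bond joins C2 to C7; C2 carries the ethyl group and C7 the nitro group.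

The ring of the drawn product has five atoms. Its members are C2, N4, N9, N8 and C7, with the ethyl group still on C2, the nitro group on C7 and the sulfonyl group on N8. C2 and C7 stay bonded to each other in the ring, and N9 stands between N8 and N4, bonded to no carbon. Two bonds form: N8-C7 and N4-C2. N8-N9 drops to a single bond, and C7-C2 drops to a single bond.

The setting, unless another is named: electronic energy, B3LYP-D3(BJ)/def2-SVP, the gas phase, with a barrier measured from the complex of the two partners. The bond orders are of Wiberg's kind, in the IAO basis. The atoms to look at are the two pairs that must meet, N8 with C7 and N4 with C2. 2% into the stretch of the path in which the bonds change, the electronic energy at B3LYP-D3(BJ)/def2-SVP in the gas phase stands at 11.9 kcal/mol above the complex of the two partners; N8-C7 is 2.50 Å long (bond order 0.05), N4-C2 is 2.50 Å long (0.06).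

How high is the barrier on this path? The calculation gives a 24.6 kcal/mol barrier at B3LYP-D3(BJ)/def2-SVP in the gas phase, in electronic energy, above the complex of the two partners. Beside it stands a 28.1 kcal/mol barrier at ωB97M-V/def2-TZVP//B3LYP-D3(BJ)/def2-SVP in the gas phase, in electronic energy, above the complex of the two partners.

Where does the transition state lie? The transition state is reached at 46% of the stretch of the path in which the bonds change. How far have the two forming bonds changed at the transition state? At the transition state the two forming bonds stand, on average, at 39% of their change in bond order; under 40% counts as early and over 60% as late, so it is early; the per cent of the stretch measures something else, the place on the way. The path has a single stage.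

The bonds to look at now are N8-C7 and N4-C2, on which the new ring closes. 46% into the stretch of the path in which the bonds change, the electronic energy at B3LYP-D3(BJ)/def2-SVP in the gas phase stands at 24.6 kcal/mol above the complex of the two partners; N8-C7 is 2.10 Å long (bond order 0.35), N4-C2 is 2.02 Å long (0.43). At 46% of that stretch the path is not yet at its end: the energy there lies 41.2 kcal/mol above the minimum at the product end of the path. For the step, the calculation finds a -16.6 kcal/mol reaction energy at B3LYP-D3(BJ)/def2-SVP in the gas phase, in electronic energy, between the minima at the two ends of the path.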